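How far does a forecast made from the bare structures get with the step `C/[CH:9]=[CH:6]\[CH:4]=[CH2:2].C/[N:5]=[CH:8]/c1ccncc1>>C[C@@H:9]1[CH:6]=[CH:4][CH2:2][C@H:8](c2ccncc2)[N:5]1C`?

Let us take that slowly, and begin with what the forecaster could see, and what not. The forecaster could see both structures, the bonds that change, the level, the medium and what was being asked. It could see no number of the calculation. So read the drawing the way it had to be read, from the atoms outward.

As drawn, from left to right, this step is a hetero-Diels-Alder reaction of a diene with a heterodienophile.

Partner A is `[CH2:2]=[CH:4]/[CH:6]=[CH:9]\C`, which bears C2, C4, C6 and C9, and partner B is `C/[N:5]=[CH:8]/c1ccncc1`, which bears N5 and C8.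

In partner A, a methyl group stands on C9, and the drawn double bonds are C6-C9 and C2-C4. In partner B, a methyl group stands on N5, a pyridyl group stands on C8, and C8-N5 is drawn double. Two bonds form, C2-C8 and C9-N5. In the same step C4-C6 rises to a double bond, while C2-C4, C6-C9 and C8-N5 each drop to a single bond. The product therefore holds a ring of six atoms: C2, C4, C6, C9, N5 and C8, with the methyl groups still on C9 and N5 and the pyridyl group still on C8.

Next comes what the forecaster thought. The forecaster reasoned that the methyl group would make partner A electron-rich. It also reasoned that the ring nitrogen of the pyridyl group would pull electron density away and make C8 the electrophilic end of partner B. From this the forecaster expected strongly unequal forming bonds. C2-C8 should be well advanced, since it would join the unsubstituted end of partner A to the activated C8. C9-N5 should stay long, since it would have to be made between two atoms that each carry a methyl group. The forecaster concluded that one advanced bond and one long bond would place the transition state near the middle of the path. For the height of the climb, the forecaster judged a neutral partner of this kind moderately reluctant without acid. It reasoned that the pyridyl group would keep the barrier from being higher.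

Now the calculation, one item at a time. The saddle point in question is the exo one, and its reacting atoms form a ring of six. Start with the carbon-carbon bond. The optimised structure has C2-C8 at 2.53 Å at the transition state. The forecast of 2.15 Å for C2-C8 turned out 0.38 Å too short. The path ends with C2-C8 at 1.57 Å at the product end of the path.

Next comes the carbon-nitrogen bond. The same saddle point shows C9-N5 at 1.90 Å at the transition state. The forecast of 2.50 Å for C9-N5 turned out 0.60 Å too long. Its end point is C9-N5 at 1.47 Å at the product end of the path.

Lengths give one view of these two bonds, and bond orders give another. By bond order is meant the Wiberg bond order in the IAO basis, by charge the IAO charge, at B3LYP-D3(BJ)/def2-SVP. The bond order of C2-C8 at the transition state, 0.25, is smaller than that of C9-N5, 0.51. C2-C8 has covered 26% of the way to its product bond order at the transition state, and C9-N5 has covered 52% of the way to its product bond order. On average the two forming bonds stand at 39% of their change in bond order. The blind forecast that the transition state would be central does not hold: the transition state is early. The path runs in one stage.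

Now the frontier orbitals of the two partners. The calculation places the HOMO of partner A at -6.3 eV at B3LYP-D3(BJ)/def2-SVP and the LUMO of partner B at -1.8 eV at B3LYP-D3(BJ)/def2-SVP. The gap from the HOMO of partner A to the LUMO of partner B at B3LYP-D3(BJ)/def2-SVP, 4.5 eV, is smaller than the gap from the HOMO of partner B to the LUMO of partner A at B3LYP-D3(BJ)/def2-SVP, 6.2 eV.

Energies come next. The setting, unless another is named: electronic energy, ωB97X-D/def2-TZVP//B3LYP-D3(BJ)/def2-SVP, the gas phase, with a barrier measured from the separated molecules. Over the whole step the change amounts to a -31.1 kcal/mol reaction energy at ωB97X-D/def2-TZVP//B3LYP-D3(BJ)/def2-SVP in the gas phase, in electronic energy, between the separate, relaxed molecules of the two sides.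

Then the height of the climb, which is the last item on our list. Level after level on the same structures (the saddle point and the minima on both sides, from B3LYP-D3(BJ)/def2-SVP), the barrier in electronic energy above the separated molecules in the gas phase reads 21.7 kcal/mol at B3LYP-D3(BJ)/def2-SVP, 34.7 kcal/mol at B3LYP/6-31G(d), 25.3 kcal/mol at M06-2X/6-311+G(d,p), 24.6 kcal/mol at M06-2X/6-31G(d) and 28.9 kcal/mol at ωB97X-D/def2-TZVP. The blind forecast of 25.0 kcal/mol for the barrier in electronic energy above the separated molecules at ωB97X-D/def2-TZVP//B3LYP-D3(BJ)/def2-SVP in the gas phase turned out 3.9 kcal/mol too low.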